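`C[C:8](C)=[N+:1]=[N-:7].CC[C:2]#[C:6]C>>CC[C:2]1=[C:6](C)[N:7]=[N:1][C:8]1(C)C`

`C[C:8](C)=[N+:1]=[N-:7].C[C:6]#[C:2]CO>>C[C:8]1(C)[N:1]=[N:7][C:6](C)=[C:2]1CO`

Taken from left to right as drawn, each of the two reactions is a 1,3-dipolar cycloaddition of a diazo compound to an alkyne.

Both reactions start from the same diazo compound, `C[C:8](C)=[N+:1]=[N-:7]`, whose C8 carries two methyl groups and is bonded to N1, with N7 at the end of the chain. The ethyl member pairs it with the alkyne `C[C:6]#[C:2]CC`, the hydroxymethyl member with the alkyne `C[C:6]#[C:2]CO`; in each, the triple bond joins C2 and C6, and C6 carries a methyl group. The right-hand side of each member is one molecule with a ring of five atoms: `CC[C:2]1=[C:6](C)[N:7]=[N:1][C:8]1(C)C` for the ethyl member, `C[C:6]1=[C:2](CO)[C:8](C)(C)[N:1]=[N:7]1` for the hydroxymethyl member. The ring atoms, in sequence, are C8, C2, C6, N7 and N1. Two bonds form: C8-C2 and N7-C6. C8-N1 drops to a single bond, C2-C6 is a double bond on the right-hand side, and the plus and minus charges drawn on N1 and N7 are gone. The one group that is changed sits on C2, an atom whose bonds change: an alkyne carbon on the left-hand side, a ring carbon bonded to C8 and C6 on the right-hand side. The methylene carbon bonded to C2 bears a methyl end in the ethyl member and a hydroxyl in the hydroxymethyl member.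

Both reaction energies are defined alike: the difference between the separate, relaxed molecules of the two sides, with the left-hand side subtracted; a difference of 1.0 kcal/mol or less is too close to call; above that, the lower reaction energy is the more negative or less positive one; the same structures, those optimised at B3LYP-D3(BJ)/def2-SVP, are used at both levels; gas phase and electronic energy are common to the four reaction energies.

At M06-2X/def2-TZVP, -53.3 kcal/mol is computed as the reaction energy of the ethyl member, -55.1 kcal/mol as that of the hydroxymethyl member; the difference comes to 1.8 kcal/mol, and the lower value belongs to the hydroxymethyl member.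

At ωB97M-V/def2-TZVP the reaction energy of the ethyl member is -59.0 kcal/mol and that of the hydroxymethyl member -60.6 kcal/mol: the hydroxymethyl member is lower in reaction energy by 1.6 kcal/mol.

The difference, the hydroxymethyl member's reaction energy less the ethyl member's, is itself a reaction energy: that of a formal exchange, the hydroxymethyl member's reaction run forwards and the ethyl member's run backwards.

As the level changes, the ethyl member's reaction energy shifts by -5.7 kcal/mol, the hydroxymethyl member's by -5.5 kcal/mol; the difference reads -1.8 kcal/mol at M06-2X/def2-TZVP and -1.6 kcal/mol at ωB97M-V/def2-TZVP and so changes by 0.2 kcal/mol.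

In this class, where 566 pairs of 491 reactions are counted, a reaction energy shifts by 5.2 kcal/mol in the median, a difference by 0.4 kcal/mol (sizes only); eight in ten differences change by 0.7 kcal/mol at most; 446 pairs can be ranked at M06-2X/def2-TZVP, and at ωB97M-V/def2-TZVP the ranking is unchanged in 436, reversed in none and lost, as too close, in 10; this pair was itself counted for the class.

On a further pair from this class, estimate the difference at ωB97M-V/def2-TZVP by the one at M06-2X/def2-TZVP; eight times out of ten the two lie within 0.7 kcal/mol; of the 446 ranked pairs the ranking survives in 436; one reaction energy alone shifts by 5.2 kcal/mol in the median, at least double the 0.4 kcal/mol of a difference; the 0.7 kcal/mol reflects how the differences scatter, not how accurate either level is.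

This pair: a change of 0.2 kcal/mol in the difference, within the 0.7 kcal/mol that covers eight pairs in ten; and the hydroxymethyl member keeps the lower reaction energy from M06-2X/def2-TZVP to ωB97M-V/def2-TZVP.

How often such an estimate holds was counted on some computed cases of the class; for further cases it may hold less often.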